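Start at the reactant end of the path, where every bond stands as drawn on the left of this scheme: `COC(=O)c1c[n:1][c:6]([N:9]=[N+:5]=[N-:3])cn1>>COC(=O)c1c[n:1]2[c:6](cn1)[n:9][n:5][n:3]2`. As someone who makes compounds like this, I read the left side atom by atom. There is a six-membered ring of four carbons and two nitrogens, with the two nitrogens opposite each other. One ring carbon carries the ester group. Another, C6, carries a chain of three nitrogens, the azide group. N9 is the chain atom bonded to C6, N5 is the middle atom with a formal plus charge, and N3 is the end atom with a formal minus charge. The ring nitrogen N1 is bonded to C6.

The right side has a new five-membered ring fused to the old six-membered ring. Its atoms are N1, C6, N9, N5 and N3, and the two rings share N1 and C6. One bond forms, N1-N3, and none is drawn as breaking. C6-N9, single on the left, rises to a double bond on the right, and N9-N5, double on the left, drops to a single bond. The formal charges on N5 and N3 are gone there, and the ester group is drawn alike on both sides.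

The step drawn here, read from left to right, is an azide-tetrazole ring closure. Along the path the bonds change in one stage. Three things are open for me: the height of the climb, the place of the transition state, and the progress of N1-N3 along the way. Unless something else is named, an energy here is an electronic energy at B3LYP-D3(BJ)/def2-SVP in the gas phase, and a barrier is counted from the minimum at the reactant end of the path. The bond orders are of Wiberg's kind, in the IAO basis.

Watch N1 and N3 in the calculation: at 23% of the stretch of the path in which the bonds change the electronic energy at B3LYP-D3(BJ)/def2-SVP in the gas phase is 19.0 kcal/mol above the minimum at the reactant end of the path, with N1-N3 at 2.22 Å (bond order 0.22).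

Where does the transition state lie? The transition state comes at 51% of the stretch of the path in which the bonds change.

How high is the climb to that point? For the climb the calculation gives a barrier in electronic energy above the minimum at the reactant end of the path at B3LYP-D3(BJ)/def2-SVP in the gas phase that comes to 21.4 kcal/mol. Right beside it stands a barrier in electronic energy above the minimum at the reactant end of the path at ωB97M-V/def2-TZVP//B3LYP-D3(BJ)/def2-SVP in the gas phase that comes to 20.8 kcal/mol.

How far has the bond change come at the transition state? Judged by how far the bond change has come at the transition state, 39% (under 40% early, over 60% late), the transition state is early; the per cent of the stretch says where it lies on the way, which is another measure.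

And where does N1-N3 reach the middle of its change? N1-N3 reaches half of its change at 61% of the stretch of the path in which the bonds change.

Then look again at N1 and N3: at 77% of the stretch of the path in which the bonds change the electronic energy at B3LYP-D3(BJ)/def2-SVP in the gas phase is 17.2 kcal/mol above the minimum at the reactant end of the path, with N1-N3 at 1.66 Å (bond order 0.83).

At 77% of that stretch the path is not yet at its end: the energy there lies 13.6 kcal/mol above the minimum at the product end of the path. The step as drawn carries a reaction energy in electronic energy between the minima at the two ends of the path at B3LYP-D3(BJ)/def2-SVP in the gas phase that comes to 3.6 kcal/mol. With the geometries unchanged, a better level, ωB97M-V/def2-TZVP, gives this step a reaction energy of -2.4 kcal/mol. Whether the step is uphill or downhill therefore depends on the level.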